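Notes to self on one proton relay. What the forecaster could see: the structures and the list of bonds that change. What it could not see: any number from the calculation.

The reaction as drawn: `c1([C@]([NH2+:4]CCC)(OCC(F)(F)F)[O-:3])c(sc(-c2cc(c(cc2)Cl)Cl)c1)NC(=O)Nc1ccccc1.c1cc[c:8]([nH:7]c1)=[O:5]>>c1(-c2ccc(Cl)c(Cl)c2)sc(NC(=O)Nc2ccccc2)c(c1)[C@]([OH:3])([NH:4]CCC)OCC(F)(F)F.c1c[n:7][c:8](cc1)[OH:5]`. What happens here is a proton relay by way of 2-pyridone that turns a zwitterionic tetrahedral adduct into the neutral one.

Reading the left side first. In the substrate N4 carries H4 and a positive charge, and O3 carries a negative charge. Both sit on one carbon, which also bears the trifluoroethoxy group and a thiophene ring with a urea on it. In the pyridone H7 sits on N7, and O5 is the carbonyl oxygen on C8. Two bonds form, O3-H7 and H4-O5, and two break, N4-H4 and N7-H7. On the right side O3 is a neutral hydroxyl oxygen, and the ring is a hydroxypyridine with the former H4 on O5.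

From the structures one would expect the charge-separated adduct to be very high in energy in the gas phase. The forecaster reasoned that O3 should be a strong base and N4 a strong acid. It argued that collapsing this charge separation should release a great deal of energy and that the barrier should be low. The forecaster pictured a tight cyclic arrangement of the two partners that would need little reorganisation. The forecaster reasoned that O3 would be the strongest driving partner and that H7 should move first. The forecaster expected N7-H7 to be clearly elongated at the transition state and O5 to become much more basic. H4 would sit on the side of N4 or near the middle of its transfer, so H4-O5 should remain fairly long.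

Now the calculation. Coordinates and energies stem from the neural network potential OrbMol v2. Counting starts at the reactant-side minimum, in gas-phase electronic energy; in that minimum the molecules form one complex.

Energies come first. The two sides are separated by a reaction energy of -1.0 kcal/mol from one end of the path to the other, the products staying together as one complex. At this level, and counted from complex to complex, less energy is released than the forecaster expected. The step itself has a barrier that comes to 6.6 kcal/mol. The blind guess of 3.0 kcal/mol for the barrier was 3.6 kcal/mol too low. The barrier is counted from a single arrangement and conformer of the partners, and a lower one may exist.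

Then the geometry, one proton at a time. GFN2-xTB yielded the bond orders, of Wiberg's kind.

The proton on the ring nitrogen comes up with an N7-H7 separation of 1.04 Å at the path's start and an N7-H7 distance of 1.34 Å in the transition structure. The forecast of 1.30 Å for N7-H7 turned out 0.04 Å too short. Its new partner O3 shows O3-H7 at 1.16 Å at the transition state and an O3-H7 distance of 0.99 Å in the path's last minimum. The bonds to this proton carry a bond order of 0.38 for N7-H7 at the transition state and a bond order of 0.49 for O3-H7.

Over to the other proton, H4, which shows an N4-H4 length of 1.05 Å at the reactant end of the path and an N4-H4 distance of 1.11 Å at the transition state. N7-H7 at the saddle point, 1.34 Å, is longer than N4-H4, 1.11 Å. The bonds around this proton, with the carbonyl bond of the ring, carry a bond order of 0.68 for N4-H4 in the transition state, a bond order of 0.20 for H4-O5 and a bond order of 1.41 for O5-C8. For H4 and O5 themselves, the calculation yields an H4-O5 distance of 1.00 Å at the product end of the path and an H4-O5 distance of 1.47 Å at the saddle point. The guess of 1.40 Å for H4-O5 turned out 0.07 Å too short. The potential approximates ωB97M-V in def2-TZVPD. To agree with DFT on like steps, the energy of the saddle point was lowered by three tenths of a kcal/mol. Zero-point energy is missing from the electronic energies, and a hydrogen moves in this step. The drawing leaves out a hydrogen bond from a hydrogen on nitrogen of the substrate to O3, present at the start.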